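"How high is the barrier for this ring to lose sulfur dioxide, and which number should I call the barrier?"

Begin with the groups in the drawing: `O=[N+]([O-])c1cccc([C@H:7]2[CH:9]=[CH:1][CH2:6][S@@:3](=O)[O:2]2)c1>>O=[N+]([O-])c1cccc(/[CH:7]=[CH:9]/[CH:1]=[CH2:6])c1.O=[S:3]=[O:2]`. The ring has six members. C7 carries the nitrophenyl ring and is bonded to the ring oxygen O2. C6 is a methylene end bonded to S3, and S3 also holds an oxygen outside the ring. C9 and C1 stand between C7 and C6, joined by the ring's double bond.

Reading across the arrow, C6-S3 breaks and C7-O2 breaks. C1-C9 drops to a single bond, while C9-C7 and C6-C1 each rise to a double bond. O2-S3 rises to a double bond in the departing sulfur dioxide.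

The step drawn here, read from left to right, is a retro-hetero-Diels-Alder loss of sulfur dioxide from a sultine to a diene.

The forecaster reasoned that the aryl group on C7 could carry partial positive character as C7-O2 breaks, and that this would lower the barrier relative to a bare ring. The forecaster expected weak ring bonds and a very stable departing sulfur dioxide, and mistook these for reasons that the electronic reaction energy should lie above the reactant, though both in fact act to lower that energy.

Now let us put energies on the step. What follows is electronic energy at ωB97M-V/def2-TZVP on geometries from B3LYP-D3(BJ)/def2-SVP in the gas phase wherever nothing else is named, with each barrier counted from the reactant at its lowest located minimum.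

The saddle point stands at a barrier of 20.7 kcal/mol in electronic energy above the reactant at its lowest located minimum at ωB97M-V/def2-TZVP//B3LYP-D3(BJ)/def2-SVP in the gas phase. The blind forecast of 26.0 kcal/mol for the barrier in electronic energy above the reactant at its lowest located minimum at ωB97M-V/def2-TZVP//B3LYP-D3(BJ)/def2-SVP in the gas phase lies 5.3 kcal/mol over the calculated value.

One saddle point can carry several numbers, so let us walk through the kinds of energy in turn. Zero-point energy is the vibrational energy that a molecule keeps even in its lowest vibrational state. With that term included, the climb comes to a barrier of 19.1 kcal/mol in electronic energy with zero-point energy above the reactant at its lowest located minimum at ωB97M-V/def2-TZVP//B3LYP-D3(BJ)/def2-SVP in the gas phase. Next in line stands a barrier of 19.2 kcal/mol in enthalpy above the reactant at its lowest located minimum at ωB97M-V/def2-TZVP//B3LYP-D3(BJ)/def2-SVP in the gas phase. Free energy brings a barrier of 18.8 kcal/mol in free energy (harmonic, 1 atm) above the reactant at its lowest located minimum at ωB97M-V/def2-TZVP//B3LYP-D3(BJ)/def2-SVP in the gas phase. Going from electronic energy to free energy (harmonic, 1 atm) at B3LYP-D3(BJ)/def2-SVP in the gas phase lowers the barrier, counted from the reactant at its lowest located minimum, by 2.0 kcal/mol. A different treatment of the low modes gives a barrier of 18.9 kcal/mol in free energy (low modes after Grimme, 1 atm) above the reactant at its lowest located minimum at ωB97M-V/def2-TZVP//B3LYP-D3(BJ)/def2-SVP in the gas phase. The standard state comes next, with a barrier of 18.8 kcal/mol in free energy (harmonic, 1 M) above the reactant at its lowest located minimum at ωB97M-V/def2-TZVP//B3LYP-D3(BJ)/def2-SVP in the gas phase. Its partner with the low modes treated as before is a barrier of 18.9 kcal/mol in free energy (low modes after Grimme, 1 M) above the reactant at its lowest located minimum at ωB97M-V/def2-TZVP//B3LYP-D3(BJ)/def2-SVP in the gas phase.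

Where does the count start? The path has a reactant end of its own, and the minimum there serves as a further starting point. From it the calculation has a barrier of 20.7 kcal/mol in electronic energy above the minimum at the reactant end of the path at ωB97M-V/def2-TZVP//B3LYP-D3(BJ)/def2-SVP in the gas phase.

Where does the step lead? The path ends at a reaction energy of 3.0 kcal/mol in electronic energy between the minima at the two ends of the path at ωB97M-V/def2-TZVP//B3LYP-D3(BJ)/def2-SVP in the gas phase. The calculation also holds a reaction energy of 4.7 kcal/mol in electronic energy between the minima at the two ends of the path at B3LYP-D3(BJ)/def2-SVP in the gas phase. The separated products show a reaction energy of 5.5 kcal/mol in electronic energy between the separate, relaxed molecules of the two sides at ωB97M-V/def2-TZVP//B3LYP-D3(BJ)/def2-SVP in the gas phase. The blind forecast of 5.0 kcal/mol for the reaction energy in electronic energy between the separate, relaxed molecules of the two sides at ωB97M-V/def2-TZVP//B3LYP-D3(BJ)/def2-SVP in the gas phase lies 0.5 kcal/mol under the calculated value and counts as a hit.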